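`C/[N+:4]([CH2-:6])=[CH:2]/C#N.C[CH:5]=[CH2:9]`

Each of the two reactions starts from the ylide `[CH2-:6]/[N+:4](C)=[CH:2]\C#N`, with a methyl group on N4, a cyano group on C2 and a bare methylene end at C6. The alkene has a plain methylene end at C9 and carries its group on C5: methyl in `[CH2:9]=[CH:5]C`, acetoxy in `[CH2:9]=[CH:5]OC(C)=O`. Two new bonds form, C2-C9 and C6-C5, and C9-C5 and N4-C2 each drop to a single bond. The one change sits directly on C5, an atom that gains a bond in this step. In the acetoxy member an oxygen is attached straight to C5, and in the methyl member a carbon is.

The forecaster reasoned that the cyano group would pull density out of the ylide and make it tolerant of a polarized alkene. The forecaster expected the acetoxy oxygen to push density toward C9 and leave C5 depleted for attack by C6. It reasoned that the ester oxygen would also lower the alkene orbitals and give the occupied orbital of the ylide a better match. A methyl group was thought to be a weak donor that would polarize the alkene only mildly. The forecaster concluded that the acetoxy member would have the lower barrier and guessed a size for the gap.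

The level is ωB97M-V/def2-TZVP//B3LYP-D3(BJ)/def2-SVP in the gas phase and the energies are given in electronic energy, unless something else is named; a barrier is counted from the separated molecules. The members are compared by their endo transition states, and the exo ones are left out. The blind forecast that the acetoxy member would have the lower barrier holds: the barrier in electronic energy above the separated molecules at ωB97M-V/def2-TZVP//B3LYP-D3(BJ)/def2-SVP in the gas phase for the methyl member, 4.7 kcal/mol, is higher than that for the acetoxy member, 2.5 kcal/mol. As for the size, the blind forecast of 2.0 kcal/mol for the gap by which the acetoxy member would lie below the other, both barriers taken in electronic energy above the separated molecules at ωB97M-V/def2-TZVP//B3LYP-D3(BJ)/def2-SVP in the gas phase, came out 0.2 kcal/mol too small, which counts as a hit. With the acetoxy group on C5 in place of the methyl group, the barrier in electronic energy above the separated molecules at ωB97M-V/def2-TZVP//B3LYP-D3(BJ)/def2-SVP in the gas phase of the acetoxy member lies 2.2 kcal/mol below that of the methyl member.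

Now to the transition states. By bond order is meant the Wiberg bond order in the IAO basis, by charge the IAO charge, at B3LYP-D3(BJ)/def2-SVP. The transition state is early in both members. The place to look at is C5 itself, one end of the forming C6-C5 bond. The charge on C5 at the transition state of the methyl member, -0.14 e, is more negative than that at the transition state of the acetoxy member, 0.01 e. The other alkene carbon is C9, the end that meets C2 in the new C2-C9 bond. The charge on C9 at the transition state of the methyl member, -0.30 e, is more positive than that at the transition state of the acetoxy member, -0.33 e. For the remaining measures of the two new bonds and the ylide ends, the two members are about the same in the mean share of their change in bond order that the two forming bonds have made, the charge on C2, the charge on C6 and the synchronicity, all at the transition state.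

The step ends in a five-membered nitrogen ring, `C[C@H]1C[C@H](C#N)N(C)C1` with the methyl group and `CC(=O)O[C@@H]1C[C@@H](C#N)N(C)C1` with the acetoxy group. The reaction energy in electronic energy between the separate, relaxed molecules of the two sides at ωB97M-V/def2-TZVP//B3LYP-D3(BJ)/def2-SVP in the gas phase for the methyl member, -62.8 kcal/mol, is higher than that for the acetoxy member, -65.2 kcal/mol. Last comes the pair of barriers from the geometry step, where the barrier in electronic energy above the separated molecules at B3LYP-D3(BJ)/def2-SVP in the gas phase for the methyl member, 1.6 kcal/mol, is higher than that for the acetoxy member, -0.8 kcal/mol.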